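Both reactants as drawn, `CC(C)(C)[C@:8]1(C)[CH:4]=[CH:3][O:5]1` and `CC(C)O[C@:8]1(C)[CH:4]=[CH:3][O:5]1`, are four-membered rings that contain one oxygen. Each ring carries a methyl group on C8, and the two differ in the second group on that carbon: tert-butyl in one member, isopropoxy in the other. Nothing else is changed. On the way to the open-chain product, O5-C8 breaks, C4-C8 rises to a double bond, O5-C3 rises to a double bond and C3-C4 drops to a single bond. The varied group sits directly on C8, an atom that loses a bond.

What could a group in that position do to the barrier? The forecaster reasoned that positive character would build at C8 as the bond to O5 stretched. It reasoned that the ether oxygen of the isopropoxy group could donate a lone pair into the emerging empty orbital there. The tert-butyl group would offer no lone pair. The forecaster expected the isopropoxy member to have the lower barrier, and it guessed a size for the gap as well.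

Before any number is trusted, its terms must be known: unless something else is named, an energy here is an electronic energy at ωB97M-V/def2-TZVP on geometries from B3LYP-D3(BJ)/def2-SVP in the gas phase, and a barrier is counted from the reactant at its lowest located minimum. On the order of the two barriers, the blind forecast that the isopropoxy member would have the lower barrier holds: the barrier in electronic energy above the reactant at its lowest located minimum at ωB97M-V/def2-TZVP//B3LYP-D3(BJ)/def2-SVP in the gas phase for the tert-butyl member, 27.5 kcal/mol, is higher than that for the isopropoxy member, 12.1 kcal/mol. The blind forecast of 5.0 kcal/mol for the gap by which the isopropoxy member would lie below the other, both barriers taken in electronic energy above the reactant at its lowest located minimum at ωB97M-V/def2-TZVP//B3LYP-D3(BJ)/def2-SVP in the gas phase, came out 10.4 kcal/mol too small. What does the one change on C8 do to the barrier, then? The barrier in electronic energy above the reactant at its lowest located minimum at ωB97M-V/def2-TZVP//B3LYP-D3(BJ)/def2-SVP in the gas phase of the isopropoxy member lies 15.4 kcal/mol below that of the tert-butyl member.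

What has to be known next is the state of the reacting bonds in each transition state, and that needs a definition. By bond order is meant the Wiberg bond order in the IAO basis, at B3LYP-D3(BJ)/def2-SVP. The bond to test is O5-C8, the one that touches the changed carbon. How far has it travelled in each member? O5-C8 has covered 59% of the way to its product bond order at the transition state of the tert-butyl member, and O5-C8 has covered 64% of the way to its product bond order at the transition state of the isopropoxy member. Where does each transition state stand on the path as a whole? The transition state of the tert-butyl member is central, and the transition state of the isopropoxy member is late.

The end of the step has to be checked too: what separates the two sides of each reaction? The reaction energy in electronic energy between the separate, relaxed molecules of the two sides at ωB97M-V/def2-TZVP//B3LYP-D3(BJ)/def2-SVP in the gas phase for the tert-butyl member, -21.0 kcal/mol, is higher than that for the isopropoxy member, -24.5 kcal/mol. Can the barriers be trusted apart from the method chosen for the energies? The geometries came from a second method, and that method can be asked the same question. The barrier in electronic energy above the reactant at its lowest located minimum at B3LYP-D3(BJ)/def2-SVP in the gas phase for the isopropoxy member, 8.6 kcal/mol, is lower than that for the tert-butyl member, 23.9 kcal/mol.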